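Let us look at the reacting carbons of the ring in `OC[c:1]1[n:4][n:2][cH:7][n:10][n:5]1`. C1 carries the hydroxymethyl group and C7, straight across the ring, carries only a hydrogen; N4 and N5 flank C1, while N2 and N10 flank C7. The other molecule, `[CH2:3]=[CH:6]C1CC1`, is a short alkene: C6 carries the cyclopropyl group and C3 is a bare methylene end. With labels on the reacting atoms, the whole step as drawn is `OC[c:1]1[n:4][n:2][cH:7][n:10][n:5]1.C1CC1[CH:6]=[CH2:3]>>OC[C@:1]12[N:4]=[N:2][C@H:7]([N:10]=[N:5]1)[CH2:3][C@@H:6]2C1CC1`.

Reading the right-hand side, we see two new bonds, C1-C6 and C7-C3. The carbon with the cyclopropyl group is now joined to the carbon with the hydroxymethyl group, and the methylene end is joined to the carbon with the hydrogen. C6-C3 drops to a single bond, while N4-N2 and N5-N10 each gain double-bond character. C1 and C7 are now bridgeheads, linked by three bridges of two atoms each. The step drawn here, read from left to right, is a Diels-Alder reaction of an azine with an alkene or allene.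

We locate the saddle point and the minima on both sides at B3LYP-D3(BJ)/def2-SVP in gas phase, and each of the other levels on our board is a single point on those structures. So what can we ask? How high is this saddle point at each level? How far apart do the numbers stand for this one step? Unless something else is named, barriers are counted from the separated molecules and given in electronic energy, in the gas phase, at B3LYP-D3(BJ)/def2-SVP. On that footing, the calculation gives a barrier of 5.3 kcal/mol above the separated molecules, in electronic energy at B3LYP-D3(BJ)/def2-SVP in the gas phase.

We take one basis set after another, and the next entry on the board is a barrier of 4.4 kcal/mol above the separated molecules, in electronic energy at B3LYP-D3(BJ)/6-31G(d)//B3LYP-D3(BJ)/def2-SVP in the gas phase. Beneath it we write a barrier of 10.2 kcal/mol above the separated molecules, in electronic energy at B3LYP-D3(BJ)/def2-TZVP//B3LYP-D3(BJ)/def2-SVP in the gas phase. Then one functional after another, starting with a barrier of 6.5 kcal/mol above the separated molecules, in electronic energy at PBE0-D3(BJ)/def2-TZVP//B3LYP-D3(BJ)/def2-SVP in the gas phase. The next line carries a barrier of 9.9 kcal/mol above the separated molecules, in electronic energy at M06-2X/def2-TZVP//B3LYP-D3(BJ)/def2-SVP in the gas phase. The column closes with a barrier of 10.6 kcal/mol above the separated molecules, in electronic energy at ωB97M-V/def2-TZVP//B3LYP-D3(BJ)/def2-SVP in the gas phase.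

Now the far end of the path: what separates the two sides of the step? Where the structures were optimised, we have a -26.3 kcal/mol reaction energy between the separate, relaxed molecules of the two sides, in electronic energy at B3LYP-D3(BJ)/def2-SVP in the gas phase. Going through the levels in the same sequence, we find a -27.6 kcal/mol reaction energy between the separate, relaxed molecules of the two sides, in electronic energy at B3LYP-D3(BJ)/6-31G(d)//B3LYP-D3(BJ)/def2-SVP in the gas phase. The next line has a -19.7 kcal/mol reaction energy between the separate, relaxed molecules of the two sides, in electronic energy at B3LYP-D3(BJ)/def2-TZVP//B3LYP-D3(BJ)/def2-SVP in the gas phase. Then we write a -30.3 kcal/mol reaction energy between the separate, relaxed molecules of the two sides, in electronic energy at PBE0-D3(BJ)/def2-TZVP//B3LYP-D3(BJ)/def2-SVP in the gas phase. Below that stands a -26.7 kcal/mol reaction energy between the separate, relaxed molecules of the two sides, in electronic energy at M06-2X/def2-TZVP//B3LYP-D3(BJ)/def2-SVP in the gas phase. The column ends on a -29.3 kcal/mol reaction energy between the separate, relaxed molecules of the two sides, in electronic energy at ωB97M-V/def2-TZVP//B3LYP-D3(BJ)/def2-SVP in the gas phase.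

Back to the barrier, and to the question of how each level stands against the one that gave us the structures. Keeping to the same sequence, from B3LYP-D3(BJ)/def2-SVP to B3LYP-D3(BJ)/6-31G(d)//B3LYP-D3(BJ)/def2-SVP the barrier, counted from the separated molecules, moves by 0.9 kcal/mol: the two values count as about the same; both barriers are in electronic energy in the gas phase. On the next line, from B3LYP-D3(BJ)/def2-SVP to B3LYP-D3(BJ)/def2-TZVP//B3LYP-D3(BJ)/def2-SVP the barrier, counted from the separated molecules, rises by 4.9 kcal/mol; both barriers are in electronic energy in the gas phase. Turning to the other functionals, from B3LYP-D3(BJ)/def2-SVP to PBE0-D3(BJ)/def2-TZVP//B3LYP-D3(BJ)/def2-SVP the barrier, counted from the separated molecules, rises by 1.2 kcal/mol; both barriers are in electronic energy in the gas phase. Then, from B3LYP-D3(BJ)/def2-SVP to M06-2X/def2-TZVP//B3LYP-D3(BJ)/def2-SVP the barrier, counted from the separated molecules, rises by 4.6 kcal/mol; both barriers are in electronic energy in the gas phase. And at the foot of the board, from B3LYP-D3(BJ)/def2-SVP to ωB97M-V/def2-TZVP//B3LYP-D3(BJ)/def2-SVP the barrier, counted from the separated molecules, rises by 5.3 kcal/mol; both barriers are in electronic energy in the gas phase.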